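`C[N:6](CC#N)[CH3:8]`

What barrier does this shift of a hydrogen from carbon to nitrogen have in two kinds of calculation, and what does that tell me about a next step of its class?

Start with what sits on the reacting atoms. N6 bears a methyl group, a cyanomethyl group and the methyl carbon C8, and C8 bears H8 and two further hydrogens. The reaction as drawn is `C[N:6](CC#N)[CH3:8]>>C[NH+:6](CC#N)[CH2-:8]`. What changes in this step is this: a hydrogen-nitrogen bond forms and a carbon-hydrogen bond breaks; the class of this step holds steps that start from one molecule, taken from two public data sets and computed anew, that share one pattern of such changes with it. Of a structure only the changing bonds, and which of them have an atom in common, decide on membership; 9 non-hydrogen atoms is the largest member's size.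

Let us read the step atom by atom. The reactant is a single neutral amine with no formal charges, and N6 has three bonds, all of them to carbon. The cyanomethyl group joins N6 through its methylene carbon, and its cyano carbon stands two bonds away from N6. C8 and N6 are direct neighbours, and H8 is the atom shared by the two changing bonds. The C8-H8 bond breaks, and the N6-H8 bond forms in the same step. The new bond in the product is N6-H8: N6 now bears the former H8 and a formal positive charge, and C8 bears two hydrogens and a formal negative charge.

The geometries come from B3LYP-D3(BJ)/def2-SVP; the barriers, electronic energies in the gas phase, count from the minimum at the reactant end of the path. From M06-2X/def2-TZVP to ωB97M-V/def2-TZVP this step's barrier goes from 83.0 kcal/mol to 82.3 kcal/mol: by -0.7 kcal/mol. Among the 223 steps of its class computed alike the median move is -1.2 kcal/mol; between -2.5 kcal/mol and 0.0 kcal/mol lie eight of ten: this step lies inside that span. Here the allowance outweighs the class's median move, -1.2 kcal/mol; for a next step computed alike expect the barrier at ωB97M-V/def2-TZVP within 1.3 kcal/mol of its barrier at M06-2X/def2-TZVP plus the class's median: eight of ten or more of the counted steps lay inside. Taken as it is, this step's barrier at M06-2X/def2-TZVP misses the one at ωB97M-V/def2-TZVP by 0.7 kcal/mol; adding the median gives 81.8 kcal/mol and leaves 0.5 kcal/mol: within the allowance. This step belongs to the 223 steps counted.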